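On seeing `CC(C)(C)OC(=O)[C@@:6]1(C)[CH2:1][C:2](=O)[O:4]1` on the board, the forecaster thought of a four-membered ring coming apart into two pieces. We can read the same off the drawing. The ring holds C1, C2, O4 and C6. C1-C6 breaks and O4-C2 breaks. What remains of the ring gives `C[C:6](=[O:4])C(=O)OC(C)(C)C` and `[CH2:1]=[C:2]=O`. C6 carries a methyl group and the tert-butyl ester group, C1 is a methylene carbon, and C2 is the ring carbonyl carbon.

Let us retell the reasoning on the height of the barrier. The forecaster reasoned that the new double bonds would repay part of the cost of the two single bonds. It reasoned that two single bonds still go in one step, so the barrier should be that of a thermal ring opening of a small lactone.

Then the lengths. The forecaster thought that the ester group on C6 would make positive charge at that carbon unwelcome as the carbon-carbon ring bond stretches. The forecaster judged that negative charge on O4 and an acyl-like C2 should be a distribution the ester group could tolerate. From this it expected the carbon-oxygen ring bond to be stretched a good way at the saddle point, and it expected the carbon-carbon ring bond to be the longer of the two.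

And the place of the saddle point. The forecaster pictured both ring bonds stretched while the new double bonds would still be unfinished, so it expected a central transition state.

Now we turn to the calculation, and we begin with the geometry of the saddle point, in which the carbonyl group of the tert-butyl ester is s-trans to the forming C6-O4 double bond. We start the carbon-carbon ring bond from a C1-C6 distance of 1.55 Å at the reactant end of the path. The optimised saddle point has a C1-C6 distance of 2.31 Å at the transition state. For this bond, the forecast of 2.15 Å for C1-C6 was 0.16 Å too short.

The carbon-oxygen ring bond comes next on the board, and it sets out from an O4-C2 distance of 1.37 Å at the reactant end of the path. At the top of the path we find an O4-C2 distance of 1.74 Å at the transition state. The forecast of 1.98 Å for O4-C2 was 0.24 Å too long.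

Lengths are one view of the ring, and bond orders are another. A word on what we mean by them: the charges are IAO charges and the bond orders are of Wiberg's kind, in the IAO basis, at B3LYP-D3(BJ)/def2-SVP. For the two ring bonds that go, the bond order of O4-C2 at the transition state, 0.47, is larger than that of C1-C6, 0.32. The two bonds that stay in the fragments show a bond order of 1.37 for C1-C2 at the transition state and a bond order of 1.36 for C6-O4. As for the course of the path, the path runs in one stage, and the calculation assigns a synchronicity of 0.90 at the transition state.

How far along is all this? We write the shares next to the ring: C1-C6 has made 67% of its change in bond order at the transition state, and O4-C2 has made 55% of its change in bond order. Across the pair, the two breaking bonds have made 61% of their change in bond order on average. Concerning the place of the saddle point, the blind forecast that the transition state would be central does not hold: the transition state is late.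

That leaves the energies, and we fix our convention for them: unless something else is named, an energy here is an electronic energy at ωB97M-V/def2-TZVP on geometries from B3LYP-D3(BJ)/def2-SVP in the gas phase, and a barrier is counted from the minimum at the reactant end of the path. Between the lactone and the two fragments the calculation gives a reaction energy in electronic energy between the minima at the two ends of the path at ωB97M-V/def2-TZVP//B3LYP-D3(BJ)/def2-SVP in the gas phase that comes to 26.6 kcal/mol. How high is the climb to the saddle point? We write down a barrier in electronic energy above the minimum at the reactant end of the path at ωB97M-V/def2-TZVP//B3LYP-D3(BJ)/def2-SVP in the gas phase that comes to 58.1 kcal/mol. Against that number, the blind forecast of 40.0 kcal/mol for the barrier in electronic energy above the minimum at the reactant end of the path at ωB97M-V/def2-TZVP//B3LYP-D3(BJ)/def2-SVP in the gas phase was 18.1 kcal/mol too low.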